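The forecaster's first thought went to the two structures themselves: `[CH:3](=[CH2:6])[C:1]([O:4][c:5]1[cH:9][cH:8][cH:11]c(F)c1N/N=C1\C(ON=C1N)=N\[H])(C)C>>N(=C1\C(N)=NO\C1=N/[H])/NC1[C:5]([C@@H:9]([CH2:6][CH:3]=[C:1](C)C)[CH:8]=[CH:11]C=1F)=[O:4]`.

As drawn, the step is the Claisen rearrangement of an allyl aryl ether.

What changes as drawn? C1-O4 breaks and C6-C9 forms. In the reactant, O4 links the ring carbon C5 to C1, which carries two methyl groups. In the product, C5 bears O4 as a carbonyl oxygen, and C9 carries the new chain. C3-C1 rises to a double bond there, and C6-C3 becomes a single bond.

How costly should that be? The forecaster reasoned that losing the benzene ring would make the step expensive. It thought the tertiary carbon-oxygen bond at C1 would be weak. It also expected the methyl groups to stabilise positive charge on C1 and the allyl fragment in a polarised transition state. The fluorine and the hydrazone-linked heterocycle should help the aryloxy fragment as a partner. The neighbouring nitrogen should work against this by donating electrons into the ring. The forecaster concluded that these effects would bring the barrier below that of the simple allyl aryl ether in the gas phase.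

What should the transition state look like? The forecaster pictured it as dissociative in character. It expected C1-O4 to be strongly stretched because that tertiary ether bond should be weak. It expected C6-C9 to be somewhat longer than C1-O4 because the aromatic carbon C9 should resist bonding.

The answers come from a calculation. Both geometries and energies were taken from the neural network potential OrbMol v2. Gas-phase electronic energy is meant, counted from the starting minimum.

How does the product compare with the reactant in energy? The step has a reaction energy that comes to 7.5 kcal/mol from the first minimum to the last.

How high does the barrier lie? The computation yields a barrier that comes to 32.4 kcal/mol. The blind guess of 28.0 kcal/mol for the barrier came out 4.4 kcal/mol too low. The path was followed from a single initial conformer.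

Wiberg bond orders were taken from GFN2-xTB. How far have the bonds changed at the transition state? Around C5, the saddle point shows O4-C5 with a bond order of 1.47 at the saddle and C5-C9 with a bond order of 1.20. In the allyl unit it has C3-C1 with a bond order of 1.40 and C6-C3 with a bond order of 1.50. Inside the ring stand C9-C8 with a bond order of 1.28 and C8-C11 with a bond order of 1.55. The two bonds that form and break show C6-C9 with a bond order of 0.31 and C1-O4 with a bond order of 0.23.

What distance goes with the new carbon-carbon bond? The computed structure has a C6-C9 length of 2.20 Å at the saddle point. The forecast of 2.45 Å for C6-C9 proved 0.25 Å too long. The product has C6-C9 at 1.57 Å in the path's last minimum.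

What remains is the carbon-oxygen bond. The structures give C1-O4 measuring 1.46 Å at the reactant end and a C1-O4 distance of 2.18 Å at the transition state. The guess of 2.35 Å for C1-O4 was 0.17 Å too long. The potential imitates ωB97M-V with def2-TZVPD. One shift fitted to DFT on like steps lowered the energy of the saddle point by three tenths of a kcal/mol.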